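`CCc1ccc[n:2][c:7]1[N:6]=[N+:4]=[N-:9]>>CCc1ccc[n:2]2[c:7]1[n:6][n:4][n:9]2`

`CC(C)(C)c1ccc[n:2][c:7]1[N:6]=[N+:4]=[N-:9]>>CC(C)(C)c1ccc[n:2]2[c:7]1[n:6][n:4][n:9]2`

One class holds both reactions shown: taken from left to right as drawn, either one is an azide-tetrazole ring closure.

Same in both reactions: the left-hand side is a pyridine ring with an azide chain on C7, the ring carbon bonded to the ring nitrogen N2. The chain runs N6, N4, N9, with N6 on C7 and N9 at the open end; N4 carries a formal plus charge and N9 a formal minus charge. On the right-hand side, N9 is bonded to N2. N2-N9 is the one new bond, and it closes a ring through N2, C7, N6, N4 and N9. The new ring is a five-membered tetrazole, fused to the six-membered ring. The drawing breaks no bond, but the open chain and its two formal charges are gone. C7-N6, single on the left, gains double-bond character, and N4-N9, a double bond in the chain, is a ring bond on the right. The one change between the two reactions is the group on the ring carbon bonded to C7: an ethyl group in the ethyl member, a tert-butyl group in the tert-butyl member. On both sides it stands next to C7 and further off from N2. Its own atoms are in none of the bonds that change.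

A reaction energy is, for both members, the difference between the reactant and the product, each at its lowest located minimum, left-hand side subtracted from right-hand side; structures are not part of the comparison: reactants and products are the gas-phase ones in both media; neither the kind of energy nor the level changes: each number is an electronic reaction energy at B3LYP-D3(BJ)/def2-SVP; lower means more negative or less positive, and a lower member is named only where the two differ by more than 1.0 kcal/mol.

In the gas phase, -0.3 kcal/mol is computed as the reaction energy of the ethyl member, -3.0 kcal/mol as that of the tert-butyl member; the tert-butyl member's reaction energy is the lower of the two, by 2.7 kcal/mol.

Taken in a conductor-like polarizable continuum model of toluene, the reaction energy is -3.2 kcal/mol in the ethyl member's case and -5.7 kcal/mol in the tert-butyl member's; the difference comes to 2.5 kcal/mol, and the lower value belongs to the tert-butyl member.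

The difference, the tert-butyl member's reaction energy less the ethyl member's, is what a formal exchange would cost or give: the tert-butyl member's reaction forwards together with the ethyl member's backwards.

From the gas phase to the conductor-like model of toluene, -2.9 kcal/mol is the shift of the ethyl member's reaction energy and -2.7 kcal/mol that of the tert-butyl member's; the difference was -2.7 kcal/mol and becomes -2.5 kcal/mol: a change of 0.2 kcal/mol.

For 217 pairs from 176 reactions of the class, this change of medium shifts a reaction energy by 3.1 kcal/mol and the difference within a pair by 0.2 kcal/mol, median sizes; in eight pairs out of ten the difference changes by at most 0.4 kcal/mol; of 57 pairs with a lower member in the gas phase, that member is still the lower in the conductor-like model of toluene in 47, the other one in none, and the call is too close in 10; this pair is part of that count.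

For one more pair from the class, estimate the difference in the conductor-like model of toluene by the one in the gas phase; eight times out of ten the two lie within 0.4 kcal/mol; the lower member stays the lower in 47 of 57 pairs that can be ranked; one reaction energy alone shifts by 3.1 kcal/mol in the median, at least double the 0.2 kcal/mol of a difference; the accuracy of the continuum model is not what these counts test.

This pair's own difference changes by 0.2 kcal/mol between the two settings, within the rule's 0.4 kcal/mol; in the gas phase as in the conductor-like model of toluene, the lower reaction energy belongs to the tert-butyl member.

How often such an estimate holds was counted on some computed cases of the class; for further cases it may hold less often.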